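In `[H]/N=[C:7]([O:6]N)\[C:5](N)=[CH:1]/N>>N=[C:7]=[C:5](N)[CH:1](N)[O:6]N` the bond to be made is C1-O6 and the bond to be broken is C7-O6. A carbon-oxygen bond forms, a carbon-oxygen bond breaks, a carbon-carbon single bond becomes a double bond and a carbon-carbon double bond becomes a single bond: this step and the other members of its class, steps that start from one molecule, taken from two public data sets and computed anew, share this pattern of bonds. Of a structure only the changing bonds, and which of them have an atom in common, decide on membership; 10 non-hydrogen atoms is the largest member's size. The reactant `[H]/N=[C:7]([O:6]N)\[C:5](N)=[CH:1]/N` is a single open-chain molecule built on three carbons, C7, C5 and C1. C7 carries a double bond to an imine nitrogen that bears one hydrogen, and a single bond to O6; O6 in turn carries an amino group. C5 lies in the middle of the chain, with an amino group of its own and a double bond to C1. C1, the end of the chain, bears one hydrogen and a further amino group. O6, with the amino group on it, passes from C7 to C1, the carbon two along the chain. The reacting atoms C1, O6, C7 and C5 form a ring of four atoms at the saddle point. C5-C1 drops to a single bond, and C7-C5 rises to a double bond. In the product `N=[C:7]=[C:5](N)[CH:1](N)[O:6]N`, C7 stands between two double bonds, one to its nitrogen and one to C5, and C1 is a saturated carbon bearing hydrogen, an amino group and O6. Barriers from the minimum at the reactant end of the path, in electronic energy, in the gas phase, on geometries optimised at B3LYP-D3(BJ)/def2-SVP. -2.8 kcal/mol: by so much this step's barrier moves from M06-2X/def2-TZVP, 63.2 kcal/mol, to ωB97M-V/def2-TZVP, 60.4 kcal/mol. The class's own record, 302 steps computed alike: a median move of -3.6 kcal/mol, eight of ten from -4.7 kcal/mol to -2.9 kcal/mol: this step lies over the upper end of that span. For a next step of this class computed alike, add the class's median to its barrier at M06-2X/def2-TZVP and allow 1.1 kcal/mol either way for the barrier at ωB97M-V/def2-TZVP: eight of ten or more of the counted steps lay inside. Taken as it is, this step's barrier at M06-2X/def2-TZVP misses the one at ωB97M-V/def2-TZVP by 2.8 kcal/mol; once the median is added the distance is 0.8 kcal/mol (the sum: 59.6 kcal/mol): within the allowance; the allowance is the longer of the span's two sides from the median, so a step beyond the end nearer the median can still lie within the allowance. This step is one of the 302 steps counted.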